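Student: How close can somebody get to the transition state of this ring opening by looking at the structures alone?

Let us take it slowly. The forecaster could see the drawn structures, the list of bonds that change, the level of theory and the medium. It saw no energy, no distance and no bond order from the calculation. The whole step is `C[CH:8]1[C:9](=O)[NH:4][CH:7]1N>>[H]/[N:4]=[CH:7]/N.C[CH:8]=[C:9]=O`. The reactant `C[CH:8]1[C:9](=O)[NH:4][CH:7]1N` holds a ring of four atoms: N4, C7, C8 and C9. C7 bears an amino group, C8 bears a methyl group, and C9 is the carbonyl carbon. Two ring bonds go: C7-C8 breaks and N4-C9 breaks. What remains are two fragments, `[H]/N=C/N` and `CC=C=O`.

Now the reasoning from the structures. The forecaster reasoned that a ring of four atoms should not open with both bonds stretching evenly. It expected the amino group on C7 and the ring nitrogen to support a positive C7. It also expected the neighbouring carbonyl group to support a negative C8. The forecaster concluded that C7-C8 should be long at the transition state. The forecaster thought that N4-C9 would hold on as an amide bond and should be stretched by a smaller amount. On the position of the transition state, the forecaster argued that the fragmentation should cost energy, which would push the saddle point past the middle. It reasoned that the support for the developing charges would pull it back, so the guess was central. For the barrier, the forecaster assumed that the parent ring opening would be costly. It expected the amino group and the methyl group each to bring the cost down.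

Then the calculation. At the start the ring shows a C7-C8 distance of 1.58 Å at the reactant end of the path and an N4-C9 distance of 1.37 Å. At the saddle point the calculation gives 2.74 Å for C7-C8 and 1.64 Å for N4-C9 at the transition state, with the reacting atoms still arranged as a ring of four. A word on the measures that come next: the charges are IAO charges and the bond orders are of Wiberg's kind, in the IAO basis. By these measures, the bond order of C7-C8 at the transition state, 0.16, is smaller than that of N4-C9, 0.67. Seen as progress, C7-C8 has covered 82% of the way to its product bond order at the transition state, while N4-C9 has covered 44% of the way to its product bond order. The two bonds that remain in the fragments show a C8-C9 bond order of 1.43 and a C7-N4 bond order of 1.22. For the charges, the calculation gives a charge of -0.32 e on C8 and a charge of 0.19 e on C7. As for the course of the whole event, the path runs in one stage, and along the path N4-C9 lags behind C7-C8.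

Now the energies need a convention: the level is B3LYP-D3(BJ)/def2-SVP in the gas phase and the energies are given in electronic energy, unless something else is named; a barrier is counted from the minimum at the reactant end of the path. The calculation gives a barrier of 48.1 kcal/mol in electronic energy above the minimum at the reactant end of the path at B3LYP-D3(BJ)/def2-SVP in the gas phase. For the whole step it gives a reaction energy of 24.4 kcal/mol in electronic energy between the minima at the two ends of the path at B3LYP-D3(BJ)/def2-SVP in the gas phase.

With that we can go through the items one by one. On the carbon-carbon distance: the blind forecast of 2.20 Å for C7-C8 at the transition state came out 0.54 Å too short. On the nitrogen-carbon distance: the forecast of 1.72 Å for N4-C9 came out 0.08 Å too long, which counts as a hit. On where the saddle point lies along the path: the blind forecast that the transition state would be central does not hold: the transition state is late. On the height of the climb: the blind forecast of 37.0 kcal/mol for the barrier in electronic energy above the minimum at the reactant end of the path at B3LYP-D3(BJ)/def2-SVP in the gas phase came out 11.1 kcal/mol too low.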